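Take a look at today's case, and keep your eye on the labels: `c1(coc(n1)SC)[CH:9]=[O:7].O=[C:11]([OH:2])[C@H]1[N:1](CCC1)/[CH:6]=[CH:3]/C>>[O-:2][C:11](=O)[C@H]1/[N+:1](=[CH:6]/[C@@H:3](C)[C@@H:9]([OH:7])c2coc(n2)SC)CCC1`.

The forecaster thought that C3 would attack the carbonyl carbon C9 and that the acid would deliver H2 to O7. As drawn, the step is an addition of a proline enamine to an aldehyde. Now read the two sides for yourself. C9-C3 forms, O7-H2 forms, and H2-O2 breaks. C6-C3 turns into a single bond, N1-C6 becomes a double bond, and C9-O7 drops to a single bond. In the product N1 carries a positive charge and O2 a negative one.

How high should the barrier be? The forecaster pictured the whole change in one cyclic arrangement. It reasoned that the moving proton would relieve a charge separation that should be very costly in the gas phase. It thought the oxazole ring electron-poor and expected a carbonyl more electrophilic than an ordinary aldehyde. In electronic terms the saddle point should lie only a little above the separated partners. The forecaster reasoned that joining two molecules into one ordered structure would add a free-energy cost through lost translational and rotational entropy.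

And the proton? The forecaster reasoned that the forming alkoxide would be far more basic than the carboxylate. It expected H2 to be roughly shared between the two oxygens at the transition state, slightly closer to O7.

What does the calculation say? Energies are gas-phase free energy (low modes treated after Grimme, 298 K, 1 atm), measured from the separate molecules. A neural network potential named OrbMol v2 provided the geometries and energies.

Compare the two sides of the step and you find a reaction energy of 7.8 kcal/mol between the isolated, relaxed molecules of both sides. How high is the climb between them? This step has a barrier that comes to 19.0 kcal/mol. The blind guess of 15.0 kcal/mol for the barrier lies 4.0 kcal/mol under the calculated value. The path was followed from one initial conformer.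

Now look inside the saddle point, and take the carbon framework to begin with. GFN2-xTB gave the bond orders, of Wiberg's kind. The product structure has C9-C3 of length 1.57 Å at the product end, and the saddle point has C9-C3 at 1.93 Å at the saddle point. Its bond orders give you C9-C3 with a bond order of 0.47. Around that new bond you can read C6-C3 with a bond order of 1.32, N1-C6 with a bond order of 1.45 and C9-O7 with a bond order of 1.37. On the acid side you see O2-C11 with a bond order of 1.27.

Where does H2 sit? Its two bonds appear as O7-H2 with a bond order of 0.22 and H2-O2 with a bond order of 0.61. Take the oxygen that receives it. The product structure has O7-H2 at 0.99 Å at the product end, and the saddle point has O7-H2 of length 1.40 Å in the transition structure. The forecast of 1.17 Å for O7-H2 is 0.23 Å shorter than the calculated value. Now take the oxygen that gives it up. The reactant has H2-O2 at 0.98 Å at the path's reactant end, and the saddle point has H2-O2 measuring 1.07 Å at the saddle point. The forecast of 1.25 Å for H2-O2 is 0.18 Å longer than the calculated value. The potential was built to copy ωB97M-V in def2-TZVPD. The energy of the saddle point was lowered by three tenths of a kcal/mol, to match DFT on related steps.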